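Which number is the barrier of this step, when one saddle point can be quoted as several?

Start with the ring of atoms in which the bonds change, and with the step as drawn: `COC(=O)C[N+:1](=[CH2:4])[O-:7].CC(=O)[C:2](C)=[CH2:3]>>COC(=O)C[N:1]1[CH2:4][CH2:3][C@:2](C)(C(C)=O)[O:7]1`. The reacting atoms form a ring of five: N1, C4, C3, C2 and O7. The new bonds are C4-C3 and O7-C2. On the way, C4-N1 drops to a single bond, and C3-C2 drops to a single bond. The step drawn here, read from left to right, is a 1,3-dipolar cycloaddition of a nitrone to an alkene. The saddle point we are talking about is endo and s-cis, with the acetyl group as the reference group on the alkene.

Your question has three parts. How high is that saddle point? In which kind of energy is its height given? From which zero is it counted? Let us fix one answer before we vary anything. The level is ωB97M-V/def2-TZVP//B3LYP-D3(BJ)/def2-SVP in the gas phase, the energies are given in electronic energy and a barrier is counted from the separated molecules, unless something else is named. On that footing, the step has a barrier of 3.1 kcal/mol at ωB97M-V/def2-TZVP//B3LYP-D3(BJ)/def2-SVP in the gas phase, in electronic energy, above the separated molecules.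

Now walk through the kinds of energy one at a time, keeping the same zero. At the first rung, the step has a barrier of 4.8 kcal/mol at ωB97M-V/def2-TZVP//B3LYP-D3(BJ)/def2-SVP in the gas phase, in electronic energy with zero-point energy, above the separated molecules. The enthalpy of activation is the heat that must be taken up at constant pressure to bring the starting molecules to the transition state. The second rung is a barrier of 4.1 kcal/mol at ωB97M-V/def2-TZVP//B3LYP-D3(BJ)/def2-SVP in the gas phase, in enthalpy, above the separated molecules. The third rung is a barrier of 19.1 kcal/mol at ωB97M-V/def2-TZVP//B3LYP-D3(BJ)/def2-SVP in the gas phase, in free energy (harmonic, 1 atm), above the separated molecules. Treating the low modes after Grimme, the calculation arrives at a barrier of 19.2 kcal/mol at ωB97M-V/def2-TZVP//B3LYP-D3(BJ)/def2-SVP in the gas phase, in free energy (low modes after Grimme, 1 atm), above the separated molecules. The standard state comes at the end of the walk: the harmonic treatment gives a barrier of 17.2 kcal/mol at ωB97M-V/def2-TZVP//B3LYP-D3(BJ)/def2-SVP in the gas phase, in free energy (harmonic, 1 M), above the separated molecules, and the Grimme treatment gives a barrier of 17.3 kcal/mol at ωB97M-V/def2-TZVP//B3LYP-D3(BJ)/def2-SVP in the gas phase, in free energy (low modes after Grimme, 1 M), above the separated molecules.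

Every one of those values starts from the separated molecules. The two partners also form a complex, and that minimum is a starting point of its own. Counted from there, the step has a barrier of 12.1 kcal/mol at ωB97M-V/def2-TZVP//B3LYP-D3(BJ)/def2-SVP in the gas phase, in electronic energy, above the complex of the two partners. The same zero also yields a barrier of 14.3 kcal/mol at ωB97M-V/def2-TZVP//B3LYP-D3(BJ)/def2-SVP in the gas phase, in free energy (harmonic, 1 atm), above the complex of the two partners. How far apart do the two zeros lie? Counted from the complex of the two partners the barrier in electronic energy at B3LYP-D3(BJ)/def2-SVP in the gas phase is 12.9 kcal/mol higher than counted from the separated molecules. The depth of the complex is no sharp number here: in a double-zeta basis close partners borrow each other's basis functions, and that lowers both the complex and the transition state by a few kcal/mol against the separated molecules.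

Where does the step lead? It ends in the five-membered ring of `COC(=O)CN1CC[C@](C)(C(C)=O)O1`. The path has a -28.6 kcal/mol reaction energy at ωB97M-V/def2-TZVP//B3LYP-D3(BJ)/def2-SVP in the gas phase, in electronic energy, between the minima at the two ends of the path. The path also has a -23.0 kcal/mol reaction energy at B3LYP-D3(BJ)/def2-SVP in the gas phase, in electronic energy, between the minima at the two ends of the path.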